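In `C=[CH:6][C:8](N)(N)[C:3](C)=O>>C=[C:6]=[C:8](N)N.C[CH:3]=O`, two amino groups sit on C8, which is the carbon between C6 and C3. C6 is the inner carbon of a vinyl group and bears H6; its other carbon neighbour is a methylene end. C3 is the carbonyl carbon of a ketone and also bears a methyl group. The class of this step gathers steps that start from one molecule, drawn from two public data sets and recomputed alike, in each of which, as here, a carbon-hydrogen bond forms, a carbon-carbon bond breaks, a carbon-hydrogen bond breaks and a carbon-carbon single bond becomes a double bond. The class takes in which changing bonds share an atom and leaves out all else in a structure; in size the members go up to 10 non-hydrogen atoms.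

Which bonds change? One carbon-hydrogen bond gives way to another: C6-H6 breaks and C3-H6 forms, so H6 passes from C6 to C3. C8-C3 breaks, and the reactant comes apart into two molecules. C8-C6 rises to a double bond.

What is new in the products? `C=[C:6]=[C:8](N)N` is an allene, in which C6 bears two double bonds, one to C8 and one to the methylene carbon. `C[CH:3]=O` is acetaldehyde, in which C3 bears the former H6 where C8 stood.

What shape do the reacting atoms take? At the saddle point the reacting atoms C3, C8, C6 and H6 form a ring of four atoms.

Barriers from the minimum at the reactant end of the path, in electronic energy, in the gas phase, on geometries optimised at B3LYP-D3(BJ)/def2-SVP.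

From B3LYP-D3(BJ)/def2-SVP to ωB97M-V/def2-TZVP this step's barrier goes from 89.3 kcal/mol to 92.7 kcal/mol: by +3.4 kcal/mol. Among the 309 steps of its class computed alike the median move is +2.7 kcal/mol; between +0.1 kcal/mol and +5.4 kcal/mol lie eight of ten: this step lies inside that span. Take the barrier at B3LYP-D3(BJ)/def2-SVP of a next step computed alike and add the median of its class; the barrier at ωB97M-V/def2-TZVP should lie within 2.7 kcal/mol of that: it held in eight of ten or more of these steps. Left as it stands, this step's 89.3 kcal/mol at B3LYP-D3(BJ)/def2-SVP lies 3.4 kcal/mol from its barrier at ωB97M-V/def2-TZVP; with the median added the sum reads 92.0 kcal/mol and misses by 0.7 kcal/mol: within the allowance. This step is one of the 309 steps counted.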